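`CC(C)(c1ccc(Br)cc1)[S@H+:5][SiH2-:7]>>CC(C)(c1ccc(Br)cc1)[S:5][SiH3:7]`

`CC(C)(C1CCCC1)[S@@H+:5][SiH2-:7]>>CC(C)(C1CCCC1)[S:5][SiH3:7]`

Each of the two reactions drawn here, read from left to right, is a shift of a hydrogen from sulfur to silicon in the Lewis adduct of a silylene with a single thiol molecule, the second half of the insertion into the S-H bond, computed in the gas phase.

The single change between the two structures is the group on one carbon: the 4-bromophenyl member carries a 4-bromophenyl group there, the cyclopentyl member a cyclopentyl group. That carbon also bears two methyl groups, and its fourth bond goes to S5. The changed group stands on no reacting atom: its point of attachment is next to S5, and Si7 and H5 lie further off. The 4-bromophenyl group is a benzene ring with bromine on the ring carbon opposite the point of attachment. The cyclopentyl group is a saturated ring of five carbons, joined through one ring atom. In each reactant, S5 is drawn with a positive formal charge and three bonds: to that carbon, to Si7 and to H5. Si7 is drawn with a negative formal charge and is bonded to S5 and two hydrogens. In both reactions S5-H5 breaks and Si7-H5 forms, in the same step. Si7-S5 is drawn as a single bond on both sides. The products are neutral: S5 has two bonds, to the carbon bearing the changed group and to Si7, and Si7 bears three hydrogens, the former H5 among them.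

Each structure is the one optimised at B3LYP-D3(BJ)/def2-SVP, whatever the level of its energy; both members' barriers are counted from the reactant at its lowest located minimum; at 1.0 kcal/mol or less a gap counts as too close to call; electronic energy and the gas phase apply to every barrier here. The barriers at M06-2X/def2-TZVP are 19.7 kcal/mol for the 4-bromophenyl member and 20.9 kcal/mol for the cyclopentyl member; between the two lies a gap of 1.2 kcal/mol, the 4-bromophenyl member being the lower. At ωB97M-V/def2-TZVP the calculation gives 20.6 kcal/mol for the 4-bromophenyl member and 22.0 kcal/mol for the cyclopentyl member: the 4-bromophenyl member has the lower barrier, by 1.4 kcal/mol. The barriers move by +0.9 kcal/mol for the 4-bromophenyl member and by +1.1 kcal/mol for the cyclopentyl member between M06-2X/def2-TZVP and ωB97M-V/def2-TZVP; taken as the cyclopentyl member's barrier less the 4-bromophenyl member's, the gap is +1.2 kcal/mol at M06-2X/def2-TZVP and +1.4 kcal/mol at ωB97M-V/def2-TZVP, a move of 0.2 kcal/mol. Over 123 counted pairs, made of 117 reactions of this class, a gap moves by 0.1 kcal/mol in the median where a barrier moves by 1.1 kcal/mol (sizes alone), and by 0.3 kcal/mol or less in eight pairs of ten; of the 61 pairs with a called gap at M06-2X/def2-TZVP the order is the same at ωB97M-V/def2-TZVP for 57, the other way round for none and too close to call for 4; the class's count takes in this pair too. For a further pair of this class, take the gap at M06-2X/def2-TZVP as the estimate of the gap at ωB97M-V/def2-TZVP, usually to within 0.3 kcal/mol; a single barrier is another matter: its median move, 1.1 kcal/mol, is at least twice the gap's, 0.1 kcal/mol; these numbers leave aside how near either level comes to the truth. With 0.2 kcal/mol, the move of this pair's gap lies within the allowance of 0.3 kcal/mol; the order of the two holds, with the 4-bromophenyl member the lower at M06-2X/def2-TZVP as at ωB97M-V/def2-TZVP.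

How often such an estimate holds was counted on some computed cases of the class; for further cases it may hold less often.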